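`FC(F)(F)C[C:4](CC(F)(F)F)=[O+:9][O-:7].N#CCC[NH2:1]`

Two identical arms sit on the reacting carbon C4 of the carbonyl oxide `FC(F)(F)C[C:4](CC(F)(F)F)=[O+:9][O-:7]`: each arm is a methylene group that carries a trifluoromethyl group. C4 has three neighbours in this molecule, namely the two methylene carbons and O9. O9 is drawn with a double bond to C4 and a formal positive charge, and O7, the terminal oxygen bonded to O9, has a formal negative charge. The other molecule is the amine `N#CCC[NH2:1]`. Its nitrogen N1 bears two hydrogens, one of them named H1, and two methylene groups separate N1 from the cyano group. The reaction as drawn is `FC(F)(F)C[C:4](CC(F)(F)F)=[O+:9][O-:7].N#CCC[NH2:1]>>N#CCC[NH:1][C:4](CC(F)(F)F)(CC(F)(F)F)[O:9][OH:7]`. The step drawn here, read from left to right, is an addition of an N-H bond across a carbonyl oxide. The two molecules on the left give a single molecule on the right, `N#CCC[NH:1][C:4](CC(F)(F)F)(CC(F)(F)F)[O:9][OH:7]`. C4-N1 is a new bond, joining the amine nitrogen to the carbon that bears the two arms. H1 passes from N1 to O7: the N1-H1 bond breaks and O7-H1 forms. C4-O9 drops to a single bond. C4 now has four neighbours, each joined by a single bond: N1, O9 and the two methylene carbons. The formal charges drawn on O9 and O7 are gone, and the two oxygens now form a hydroperoxide group on C4. N1 has one hydrogen in the product, along with its bonds to C4 and to the chain that ends in the cyano group. With two identical arms, C4 in the product is no stereocentre. The energies are electronic, in the gas phase; each reaction energy is taken between the separate, relaxed molecules of the two sides; the geometries come from B3LYP-D3(BJ)/def2-SVP and stay the same at both levels. At B3LYP-D3(BJ)/def2-SVP this step's reaction energy is -46.7 kcal/mol; at B3LYP-D3(BJ)/def2-TZVP it is -38.1 kcal/mol; the shift is +8.6 kcal/mol. Within the class, over 41 counted steps, the median shift is +8.1 kcal/mol, with eight of ten between +7.1 kcal/mol and +9.2 kcal/mol; this step, one of those counted, lies inside that span. With a further step of this class in hand, add 8.1 kcal/mol to the value at B3LYP-D3(BJ)/def2-SVP, and the result estimates that step's reaction energy at B3LYP-D3(BJ)/def2-TZVP, give or take 1.1 kcal/mol, as far as that span reaches from the median; such a margin covers the move from one level to the other and says nothing of the error left at the second. For this step the rule yields -46.7 kcal/mol plus 8.1 kcal/mol, that is -38.6 kcal/mol; at B3LYP-D3(BJ)/def2-TZVP the calculation gives -38.1 kcal/mol, a gap of 0.5 kcal/mol, inside the margin; without the median shift the two values lie 8.6 kcal/mol apart. For steps of this kind the more reliable ωB97M-V/def2-TZVP puts the reaction energy about 8 kcal/mol lower than B3LYP-D3(BJ)/def2-TZVP does, which would make it about -46 kcal/mol for this step.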